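Look at the step as drawn: `O=[N+]([O-])c1ccc(/[CH:6]=[CH:1]/[CH2:7][O:8][CH:5]=[CH2:4])cc1>>O=[N+]([O-])c1ccc([C@@H:6]([CH2:4][CH:5]=[O:8])[CH:1]=[CH2:7])cc1`. What sits on the reacting atoms? C6 carries a benzene ring with a nitro group para to it, and a double bond joins C6 to C1. C1 is bonded to C7, a methylene carbon that holds the ether oxygen O8. On the other side of O8 stands C5, and a double bond joins C5 to the terminal carbon C4.

Which bonds must change? C4-C6 forms and O8-C7 breaks. C5-O8 and C7-C1 each rise to a double bond, while C4-C5 and C1-C6 each drop to a single bond. The step drawn here, read from left to right, is a Claisen-type [3,3]-sigmatropic rearrangement of an allyl vinyl or allyl aryl ether, sulfide or amine. At the transition state the reacting atoms form a ring of six atoms, in a boat shape.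

What would you write down from the structures alone? The forecaster reasoned from a plain allyl vinyl ether as its baseline. The forecaster reasoned that a boat should cost more than a chair, with eclipsing across the forming ring and poorer orbital overlap. It reasoned that the aryl group on C6 would add to that cost. For the overall energy, the forecaster expected a downhill step that trades bonds for a carbonyl double bond and a new carbon-carbon single bond. It reasoned that losing the conjugation of the aryl ring would trim that gain.

Now, what do you mean by "the barrier"? One saddle point can be quoted in several ways, so you have to fix a convention. Unless something else is named, barriers are counted from the reactant at its lowest located minimum and given in electronic energy, in the gas phase, at ωB97M-V/def2-TZVP//B3LYP-D3(BJ)/def2-SVP. For the boat saddle point, the calculation finds a barrier of 38.6 kcal/mol in electronic energy above the reactant at its lowest located minimum at ωB97M-V/def2-TZVP//B3LYP-D3(BJ)/def2-SVP in the gas phase. The blind forecast of 37.0 kcal/mol for the barrier in electronic energy above the reactant at its lowest located minimum at ωB97M-V/def2-TZVP//B3LYP-D3(BJ)/def2-SVP in the gas phase came out 1.6 kcal/mol too low, which counts as a hit.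

What happens if you keep the geometries and change the level? The barrier in electronic energy above the reactant at its lowest located minimum in the gas phase, always with the saddle point and the minima on both sides as optimised at B3LYP-D3(BJ)/def2-SVP, comes to 32.2 kcal/mol at B3LYP-D3(BJ)/def2-SVP, 30.2 kcal/mol at B3LYP-D3(BJ)/6-31G(d), 40.6 kcal/mol at M06-2X/def2-TZVP, 37.0 kcal/mol at ωB97X-D/6-311+G(d,p) and 38.6 kcal/mol at ωB97M-V/def2-TZVP. Take the geometry's own level as your reference. Going from B3LYP-D3(BJ)/def2-SVP to B3LYP-D3(BJ)/6-31G(d)//B3LYP-D3(BJ)/def2-SVP, in electronic energy in the gas phase, lowers the barrier, counted from the reactant at its lowest located minimum, by 2.0 kcal/mol. Next, going from B3LYP-D3(BJ)/def2-SVP to M06-2X/def2-TZVP//B3LYP-D3(BJ)/def2-SVP, in electronic energy in the gas phase, raises the barrier, counted from the reactant at its lowest located minimum, by 8.4 kcal/mol. And going from B3LYP-D3(BJ)/def2-SVP to ωB97X-D/6-311+G(d,p)//B3LYP-D3(BJ)/def2-SVP, in electronic energy in the gas phase, raises the barrier, counted from the reactant at its lowest located minimum, by 4.8 kcal/mol.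

Where does the step lead? The path has a reaction energy that comes to -10.7 kcal/mol in electronic energy between the minima at the two ends of the path at B3LYP-D3(BJ)/def2-SVP in the gas phase. It also has a reaction energy that comes to -13.0 kcal/mol in electronic energy between the minima at the two ends of the path at ωB97M-V/def2-TZVP//B3LYP-D3(BJ)/def2-SVP in the gas phase. The step shows a reaction energy that comes to -14.3 kcal/mol in electronic energy between the reactant and the product, each at its lowest located minimum at ωB97M-V/def2-TZVP//B3LYP-D3(BJ)/def2-SVP in the gas phase. The blind forecast of -14.0 kcal/mol for the reaction energy in electronic energy between the reactant and the product, each at its lowest located minimum at ωB97M-V/def2-TZVP//B3LYP-D3(BJ)/def2-SVP in the gas phase came out 0.3 kcal/mol too high, which counts as a hit.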